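Which bonds must be made and broken in `FC(F)(F)c1ccc([N:3]=[N+:5]=[N-:4])cc1.CC(=O)O[CH:1]=[CH2:8]>>CC(=O)O[C@H:1]1[N:3](c2ccc(C(F)(F)F)cc2)[N:5]=[N:4][CH2:8]1`, and what stands at the atoms that react?

The step drawn here, read from left to right, is a 1,3-dipolar cycloaddition of an azide to an alkene.

The bonds to be made are N3-C1 and N4-C8. The drawing separates no pair of bonded atoms: C1-C8 drops to a single bond, and N3-N5 drops to a single bond.

The left side holds two molecules. The azide is a benzene ring with the azide chain on one carbon and a trifluoromethyl group on the para carbon. Its chain runs N3, N5, N4: N3 carries the benzene ring, N5 carries the formal positive charge, and N4, the terminal nitrogen, carries the formal negative charge. The other molecule is vinyl acetate, and C1 and C8 are the two carbons of its alkene. C1 carries one hydrogen and the acetate oxygen, and C8 is a methylene end with two hydrogens.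

The right side is one molecule, a triazoline with a five-membered ring and no formal charges. Its ring runs from C1 through N3, N5, N4 and C8 back to C1, with a double bond between N5 and N4. The new bond N3-C1 joins the nitrogen that bears the aryl group to the carbon that bears the acetate oxygen. The new bond N4-C8 joins the terminal nitrogen to the methylene end. C1 is a stereocentre in the product, drawn as one configuration.

Only the level of the energy changes: the geometries are those of B3LYP-D3(BJ)/def2-SVP; all energies are electronic energies in the gas phase; reaction energies are differences between the separate, relaxed molecules of the two sides.

From B3LYP-D3(BJ)/def2-SVP to ωB97M-V/def2-TZVP this step's reaction energy goes from -31.8 kcal/mol to -35.1 kcal/mol; the shift is -3.3 kcal/mol.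

Among the 636 steps counted for this class, the same change of level shifts the reaction energy by -2.8 kcal/mol in the median, by -3.9 kcal/mol to -1.6 kcal/mol in eight of ten; this step, one of those counted, lies inside that span.

For a further step of this class, the estimate of the reaction energy at ωB97M-V/def2-TZVP is the value at B3LYP-D3(BJ)/def2-SVP less 2.8 kcal/mol, give or take 1.2 kcal/mol, as far as that span reaches from the median; such a margin covers the move from one level to the other and says nothing of the error left at the second.

On this step: -31.8 kcal/mol less 2.8 kcal/mol gives -34.6 kcal/mol, against -35.1 kcal/mol at ωB97M-V/def2-TZVP; the difference, 0.5 kcal/mol, is inside the margin.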